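`N[C@@H:1]1[NH:6][C:9](=O)O[CH2:2]1`

The bonds that change lie in a ring of four atoms: C1, C2, C9 and N6. In the reactant `N[C@@H:1]1[NH:6][C:9](=O)O[CH2:2]1` these atoms belong to a five-membered ring. C1 carries an amino group and is bonded to the methylene carbon C2 and to the ring nitrogen N6. N6 is bonded to the carbonyl carbon C9. An oxygen atom links C9 to C2 and closes the ring. The products are `[H]/[N:6]=[CH:1]\N` and `O=[C:9]1O[CH2:2]1`. Reading one drawing against the other gives the list of changes. C1-C2 breaks. N6-C9 breaks. C2-C9 forms, and with the oxygen that already bridges these two carbons it closes a three-membered ring. C1-N6 rises to a double bond, so C1, N6 and the amino group leave as one fragment.

Three questions are open. How high is the barrier? Where along the path does the transition state lie? Do the two breaking bonds and the new bond change in one motion, or one after the other?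

Two conventions are needed to follow the path. For the energies, energies are given in electronic energy at B3LYP-D3(BJ)/def2-SVP in the gas phase, unless something else is named, and a barrier is counted from the minimum at the reactant end of the path. For the bonds, the bond orders are of Wiberg's kind, in the IAO basis.

The place to begin is the reactant end of the stretch, where the three distances around C2 and C9 show where the atoms stand. The calculation gives that at 1% of the stretch of the path in which the bonds change the electronic energy at B3LYP-D3(BJ)/def2-SVP in the gas phase is 30.0 kcal/mol above the minimum at the reactant end of the path, with C2-C9 at 2.18 Å (bond order 0.01), C1-C2 at 1.83 Å (0.84), N6-C9 at 1.38 Å (1.11).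

The top of the path comes next. According to the calculation, the transition state comes at 47% of the stretch of the path in which the bonds change. At this point the calculation gives a barrier of 88.1 kcal/mol in electronic energy above the minimum at the reactant end of the path at B3LYP-D3(BJ)/def2-SVP in the gas phase. A single-point energy on the same geometry gives a barrier of 92.7 kcal/mol in electronic energy above the minimum at the reactant end of the path at ωB97M-V/def2-TZVP//B3LYP-D3(BJ)/def2-SVP in the gas phase.

How far has each bond come at the top? The calculation finds that at the transition state, C1-C2 is further along than N6-C9. It also finds that C2-C9 is further along than N6-C9 at the transition state.

Beyond the top, the link between N6 and C9 is what still holds the two fragments to each other, and the three-membered ring is the other thing to inspect. Here the calculation gives that at 75% of the stretch of the path in which the bonds change the electronic energy at B3LYP-D3(BJ)/def2-SVP in the gas phase is 71.1 kcal/mol above the minimum at the reactant end of the path, with C2-C9 at 1.49 Å (bond order 0.90), C1-C2 at 2.89 Å (0.00), N6-C9 at 1.70 Å (0.56).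

The question of sequence remains for the whole path, and it concerns the link from nitrogen to the carbonyl carbon. The calculation finds that along the path N6-C9 lags behind C1-C2. Likewise, along the path C2-C9 changes before N6-C9. As for the form of the energy profile, the path runs in two stages through a single transition state, with no minimum between them.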